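`CC(C)O[C:1](=[O:7])[CH2:3][Si:8](C)(C)C>>CC(C)O[C:1]([O:7][Si:8](C)(C)C)=[CH2:3]`

`C[Si:8](C)(C)[CH2:3][C:1](C1CC1)=[O:7]>>C[Si:8](C)(C)[O:7][C:1](C1CC1)=[CH2:3]`

Read from left to right, both reactions drawn here are of one class: each is a 1,3-shift of a silyl group from carbon to oxygen.

One group separates these two structures: the isopropoxy member carries an isopropoxy group where the cyclopropyl member carries a cyclopropyl group. That group stands on C1, the carbonyl carbon. The isopropoxy member is an isopropyl ester, with the group joined to C1 through its oxygen. The cyclopropyl member is a ketone, with the group joined to C1 through a ring carbon. The cyclopropyl group is a ring of three carbons. The rest of the molecule is the same in both: C1 is double-bonded to O7 and single-bonded to the methylene carbon C3, and C3 carries a trimethylsilyl group through Si8. In both reactions Si8-O7 forms and Si8-C3 breaks. In the same step C1-O7 drops to a single bond and C3-C1 rises to a double bond. The changed group therefore sits directly on a reacting atom, and its own bond to C1 is drawn alike on both sides. Each product has C3 as a terminal methylene and the trimethylsilyl group on O7. The isopropoxy member's product has two oxygens on C1; the cyclopropyl member's product has one oxygen and the ring there.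

Both members' barriers are counted from the reactant at its lowest located minimum; both kinds of energy are computed on one set of geometries, optimised at B3LYP-D3(BJ)/def2-SVP, with the harmonic frequencies from there; the level and the medium stay the same throughout: B3LYP-D3(BJ)/def2-SVP, in the gas phase; at 1.0 kcal/mol or less a gap counts as too close to call; the zero-point-corrected energy is the electronic energy plus the zero-point energy of the harmonic vibrations.

The barriers in electronic energy are 40.1 kcal/mol for the isopropoxy member and 34.1 kcal/mol for the cyclopropyl member; the cyclopropyl member's is the lower by 6.0 kcal/mol.

For the isopropoxy member the barrier in the zero-point-corrected energy is 39.0 kcal/mol, for the cyclopropyl member it is 33.2 kcal/mol; the cyclopropyl member's is the lower by 5.8 kcal/mol.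

Going from electronic energy to the zero-point-corrected energy, the barrier of the isopropoxy member moves by -1.1 kcal/mol, that of the cyclopropyl member by -0.9 kcal/mol; the gap between the two, counted as the cyclopropyl member's barrier less the isopropoxy member's, changes from -6.0 kcal/mol to -5.8 kcal/mol, by 0.2 kcal/mol.

Over 196 counted pairs, made of 185 reactions of this class, 0.9 kcal/mol is the median size of a barrier's move and 0.2 kcal/mol that of a gap's; eight of ten gaps move by 0.3 kcal/mol or less; the order that is called in electronic energy, in 127 pairs, stands in the zero-point-corrected energy in 122, is turned round in none and is too close to call in 5; this pair is one of those counted.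

Turning to a further pair of the class, the estimate of the gap in the zero-point-corrected energy is the gap in electronic energy, to within 0.3 kcal/mol in eight cases of ten; the barriers themselves move at least twice as far: 0.9 kcal/mol in the median against 0.2 kcal/mol; these numbers are on the change of the kind of energy alone, not on how true the harmonic treatment is.

Worked on this pair: a move of 0.2 kcal/mol, within the allowance of 0.3 kcal/mol; the cyclopropyl member has the lower barrier in electronic energy and in the zero-point-corrected energy alike: the order holds.

How often such an estimate holds was counted on some computed cases of the class; for further cases it may hold less often.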